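All four paths start from the same two molecules, `Cl[c:9]1o[cH:6][cH:1][cH:4]1` and `CC/[CH:2]=[CH:7]/C=O`. The five-membered ring carries chlorine on C9, and C9 and C6 are the two carbons bonded to its oxygen. In the open-chain partner, a double bond joins C2, which bears the ethyl group, to C7, which bears the formyl group. On every path, C9 and C6 each take a new bond to one carbon of that double bond, and the reacting atoms form a ring of six atoms at the transition state. C4-C1 rises to a double bond, while C9-C4, C1-C6 and C7-C2 each drop to a single bond.

Where do the paths part? The answer lies in which carbon finds which partner. In the ortho pairing, C9-C7 and C6-C2 form, and the exo path leads to `CC[C@@H:2]1[C@@H:7](C=O)[C@:9]2(Cl)[CH:4]=[CH:1][C@H:6]1O2`, the endo path to `CC[C@@H:2]1[C@H:6]2[CH:1]=[CH:4][C@:9](Cl)(O2)[C@H:7]1C=O`. In the meta pairing, C9-C2 and C6-C7 form, and the exo path leads to `CC[C@H]1[C@H](C=O)[C@H]2C=C[C@]1(Cl)O2`, the endo path to `CC[C@@H]1[C@@H](C=O)[C@H]2C=C[C@]1(Cl)O2`. Within a pairing the bonds are identical, and only the names exo and endo tell the paths apart. What does each transition state look like, and how high does each stand above the separated molecules?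

By bond order is meant the Wiberg bond order in the IAO basis, by charge the IAO charge, at B3LYP-D3(BJ)/def2-SVP. How much of the bond making has happened at each saddle point? In the ortho pairing, on average the two forming bonds stand at 42% of their change in bond order at the transition state of the exo ortho path, and on average the two forming bonds stand at 42% of their change in bond order at the transition state of the endo ortho path. In the meta pairing, on average the two forming bonds stand at 43% of their change in bond order at the transition state of the exo meta path, and on average the two forming bonds stand at 44% of their change in bond order at the transition state of the endo meta path. As for the place of these structures along the way, the transition state is central in all four paths.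

How high are the four barriers? Energies are given in electronic energy at ωB97M-V/def2-TZVP//B3LYP-D3(BJ)/def2-SVP in the gas phase, unless something else is named, and a barrier is counted from the separated molecules. The ortho pairing comes to a barrier on the exo ortho path of 21.8 kcal/mol in electronic energy above the separated molecules at ωB97M-V/def2-TZVP//B3LYP-D3(BJ)/def2-SVP in the gas phase. Its endo partner has a barrier on the endo ortho path of 19.6 kcal/mol in electronic energy above the separated molecules at ωB97M-V/def2-TZVP//B3LYP-D3(BJ)/def2-SVP in the gas phase. The meta pairing shows a barrier on the exo meta path of 20.6 kcal/mol in electronic energy above the separated molecules at ωB97M-V/def2-TZVP//B3LYP-D3(BJ)/def2-SVP in the gas phase. Its endo partner comes to a barrier on the endo meta path of 21.0 kcal/mol in electronic energy above the separated molecules at ωB97M-V/def2-TZVP//B3LYP-D3(BJ)/def2-SVP in the gas phase. Across the four, the calculation finds a range of 2.2 kcal/mol between the lowest and the highest value of the barrier in electronic energy above the separated molecules at ωB97M-V/def2-TZVP//B3LYP-D3(BJ)/def2-SVP in the gas phase in the series.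

Can one path be named ahead of the others? The barrier in electronic energy above the separated molecules at ωB97M-V/def2-TZVP//B3LYP-D3(BJ)/def2-SVP in the gas phase of the endo ortho path and that of the exo meta path lie 1.0 kcal/mol apart, which counts as about the same. On that pair, the endo ortho path and the exo meta path lie too close to name a winner.

What do exo and endo do within a pairing? For the ortho bonds, the barrier in electronic energy above the separated molecules at ωB97M-V/def2-TZVP//B3LYP-D3(BJ)/def2-SVP in the gas phase on the exo ortho path, 21.8 kcal/mol, is higher than that on the endo ortho path, 19.6 kcal/mol. For the meta bonds, the barrier in electronic energy above the separated molecules at ωB97M-V/def2-TZVP//B3LYP-D3(BJ)/def2-SVP in the gas phase on the exo meta path, 20.6 kcal/mol, and that on the endo meta path, 21.0 kcal/mol, are about the same.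

Each path also has its own reaction energy. The ortho pairing ends at a reaction energy of -13.4 kcal/mol in electronic energy between the separate, relaxed molecules of the two sides at ωB97M-V/def2-TZVP//B3LYP-D3(BJ)/def2-SVP in the gas phase on the exo ortho path. Its endo partner ends at a reaction energy of -13.9 kcal/mol in electronic energy between the separate, relaxed molecules of the two sides at ωB97M-V/def2-TZVP//B3LYP-D3(BJ)/def2-SVP in the gas phase on the endo ortho path. The meta pairing ends at a reaction energy of -14.5 kcal/mol in electronic energy between the separate, relaxed molecules of the two sides at ωB97M-V/def2-TZVP//B3LYP-D3(BJ)/def2-SVP in the gas phase on the exo meta path. Its endo partner ends at a reaction energy of -13.4 kcal/mol in electronic energy between the separate, relaxed molecules of the two sides at ωB97M-V/def2-TZVP//B3LYP-D3(BJ)/def2-SVP in the gas phase on the endo meta path.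

What charge do the two carbons of the former double bond carry at the saddle point? For the ortho pairing, the endo structure has a charge of -0.25 e on C7 at the transition state of the endo ortho path and a charge of -0.09 e on C2. For the meta pairing, the exo structure has a charge of -0.22 e on C7 at the transition state of the exo meta path and a charge of -0.10 e on C2.

How evenly do the two new bonds advance? In rising order of the synchronicity at the transition state: the endo ortho path, 0.54; the exo ortho path, 0.64; the exo meta path, 0.76, and the endo meta path, 0.77, about the same.

Which of the two new bonds has come further? In the ortho pairing, C6-C2 is further along than C9-C7 at the transition state of the exo ortho path, and C6-C2 is further along than C9-C7 at the transition state of the endo ortho path. With the other pairing of carbons, at the transition state of the exo meta path, C9-C2 is further along than C6-C7.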